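How much does the barrier of one saddle point differ when I change the level of theory?

Let us begin with the groups around the reacting atoms in `CC(C)[C@:8]1([Se@:4](C)=[O:9])CCC[CH2:2]1>>CC(C)[C:8]1=[CH:2]CCC1.C[Se:4][OH:9]`. C8 is a ring carbon, and it carries an isopropyl group and the selenium atom Se4. Se4 in turn bears a methyl group and the doubly bonded oxygen O9. The ring as drawn has five carbon atoms. C2 is a ring neighbour of C8, and H2 is one of the hydrogens on C2.

Comparing the two sides tells us which bonds must change. H2-O9 forms, H2-C2 breaks, C8-Se4 breaks, Se4-O9 drops to a single bond, and C2-C8 rises to a double bond. The ring of `CC(C)[C:8]1=[CH:2]CCC1` keeps its isopropyl group on C8, and the selenium leaves as `C[Se:4][OH:9]`, now holding its methyl group and a hydroxyl group made from O9 and the former H2.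

As drawn, from left to right, this step is a selenoxide syn elimination.

The saddle point and the minima on both sides were optimised at B3LYP-D3(BJ)/def2-SVP, and each further level is a single point on those geometries. That leaves three open questions. What does going from the level of the optimisation to each other level do to the barrier? How high is the barrier at each level? Which sign does the reaction energy carry at each level?

For the energies that come now, here the level is B3LYP-D3(BJ)/def2-SVP in the gas phase, energies are told in electronic energy and a barrier is measured from the reactant at its lowest located minimum, save where something else is named.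

Take the shifts, one level at a time. From B3LYP-D3(BJ)/def2-SVP to M06-2X/6-31G(d)//B3LYP-D3(BJ)/def2-SVP the barrier, counted from the reactant at its lowest located minimum, rises by 7.0 kcal/mol; both barriers are in electronic energy in the gas phase. With the same functional on another basis set, from B3LYP-D3(BJ)/def2-SVP to M06-2X/def2-TZVP//B3LYP-D3(BJ)/def2-SVP the barrier, counted from the reactant at its lowest located minimum, rises by 7.8 kcal/mol; both barriers are in electronic energy in the gas phase. Turning to a third functional, from B3LYP-D3(BJ)/def2-SVP to PBE0-D3(BJ)/def2-TZVP//B3LYP-D3(BJ)/def2-SVP the barrier, counted from the reactant at its lowest located minimum, rises by 4.4 kcal/mol; both barriers are in electronic energy in the gas phase. And for a fourth, from B3LYP-D3(BJ)/def2-SVP to ωB97X-D/def2-SVP//B3LYP-D3(BJ)/def2-SVP the barrier, counted from the reactant at its lowest located minimum, rises by 6.1 kcal/mol; both barriers are in electronic energy in the gas phase.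

Now for the barriers themselves, with the level of the optimisation at the head of the list: on the geometries optimised at B3LYP-D3(BJ)/def2-SVP, the saddle point's and those of the minima on both sides, the barrier in electronic energy above the reactant at its lowest located minimum in the gas phase comes to 15.4 kcal/mol at B3LYP-D3(BJ)/def2-SVP, 22.4 kcal/mol at M06-2X/6-31G(d), 23.2 kcal/mol at M06-2X/def2-TZVP, 19.8 kcal/mol at PBE0-D3(BJ)/def2-TZVP and 21.5 kcal/mol at ωB97X-D/def2-SVP.

The last question concerns the two ends of the path, with the molecules of each side taken apart and relaxed. Start from the level of the optimisation, where the calculation has a reaction energy of 0.7 kcal/mol at B3LYP-D3(BJ)/def2-SVP in the gas phase, in electronic energy, between the separate, relaxed molecules of the two sides. Beside it stands a reaction energy of -0.5 kcal/mol at M06-2X/6-31G(d)//B3LYP-D3(BJ)/def2-SVP in the gas phase, in electronic energy, between the separate, relaxed molecules of the two sides. Then comes a reaction energy of -1.5 kcal/mol at M06-2X/def2-TZVP//B3LYP-D3(BJ)/def2-SVP in the gas phase, in electronic energy, between the separate, relaxed molecules of the two sides. Next stands a reaction energy of 3.8 kcal/mol at PBE0-D3(BJ)/def2-TZVP//B3LYP-D3(BJ)/def2-SVP in the gas phase, in electronic energy, between the separate, relaxed molecules of the two sides. The list closes with a reaction energy of -0.1 kcal/mol at ωB97X-D/def2-SVP//B3LYP-D3(BJ)/def2-SVP in the gas phase, in electronic energy, between the separate, relaxed molecules of the two sides.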